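In `C[C:1]#[N+:5][N-:2]/[C:3](C)=[N:4]/C1CCCC1`, a methyl group sits on C1, and a second methyl group sits on C3. N4, joined to C3 by a double bond, carries a cyclopentyl group. C1 is triply bonded to N5, which bears a formal positive charge, and N5 is joined to N2, which bears a formal negative charge; N2 in turn is joined to C3. The five atoms C1, N5, N2, C3 and N4 thus make up an open chain, and joining its two ends closes a five-membered ring. The change as drawn is `C[C:1]#[N+:5][N-:2]/[C:3](C)=[N:4]/C1CCCC1>>C[c:1]1[n:5][n:2][c:3](C)[n:4]1C1CCCC1`. As drawn, from left to right, this step is a ring closure of an N-imidoyl nitrile imine to a 4H-1,2,4-triazole. The new bond is C1-N4. Both methyl groups stay on their carbons, the cyclopentyl group stays on N4, and the product carries no formal charges.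

How high is the barrier to this closure, and how far does that number differ from level to level? The saddle point and the minima on both sides were optimised at B3LYP-D3(BJ)/def2-SVP, the level of the geometry; M06-2X/6-31G(d) and M06-2X/def2-TZVP enter as single points on those geometries. Unless something else is named, an energy here is an electronic energy at B3LYP-D3(BJ)/def2-SVP in the gas phase, and a barrier is counted from the reactant at its lowest located minimum.

What does each of the two single-point levels do to the barrier? They share one functional and differ in basis set. For the first of them, set against B3LYP-D3(BJ)/def2-SVP, M06-2X/6-31G(d)//B3LYP-D3(BJ)/def2-SVP moves the barrier, counted from the reactant at its lowest located minimum, by 0.8 kcal/mol, which counts as about the same, both in electronic energy in the gas phase. For the second, set against B3LYP-D3(BJ)/def2-SVP, M06-2X/def2-TZVP//B3LYP-D3(BJ)/def2-SVP raises the barrier, counted from the reactant at its lowest located minimum, by 1.2 kcal/mol, both in electronic energy in the gas phase. What, then, are the barriers themselves? With the saddle point and the minima on both sides kept as optimised at B3LYP-D3(BJ)/def2-SVP, the barrier in electronic energy above the reactant at its lowest located minimum in the gas phase comes to 4.9 kcal/mol at B3LYP-D3(BJ)/def2-SVP, 5.7 kcal/mol at M06-2X/6-31G(d) and 6.1 kcal/mol at M06-2X/def2-TZVP.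

Now the reaction energies, taken in the same order of levels. For the closure as drawn, the calculation finds a reaction energy of -55.6 kcal/mol in electronic energy between the separate, relaxed molecules of the two sides at B3LYP-D3(BJ)/def2-SVP in the gas phase. Next comes a reaction energy of -62.1 kcal/mol in electronic energy between the separate, relaxed molecules of the two sides at M06-2X/6-31G(d)//B3LYP-D3(BJ)/def2-SVP in the gas phase. The remaining entry is a reaction energy of -58.8 kcal/mol in electronic energy between the separate, relaxed molecules of the two sides at M06-2X/def2-TZVP//B3LYP-D3(BJ)/def2-SVP in the gas phase.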